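`O=[C:5]=[CH:8]F.COC(=O)OC[CH:3]=[O:2]>>COC(=O)OC[C@H:3]1[C@H:8](F)[C:5](=O)[O:2]1`

`O=[C:5]=[CH:8]Cl.COC(=O)OC[CH:3]=[O:2]>>COC(=O)OC[C@H:3]1[C@H:8](Cl)[C:5](=O)[O:2]1`

The two reactions drawn here belong to one class: read from left to right, each is a [2+2] cycloaddition of a ketene with a carbonyl compound to a beta-lactone.

What stays the same in both reactions is the aldehyde and the pattern of bonds. The aldehyde is a carbonate ester: a methoxycarbonyl group sits on an oxygen, that oxygen on a methylene carbon, and that methylene carbon on the aldehyde carbon C3, which is double-bonded to O2. Its partner is a ketene in which C5, the central carbon, carries the terminal oxygen and is double-bonded to C8, and C8 carries one hydrogen and one halogen. Two bonds form: C8-C3 joins the substituted ketene carbon to the aldehyde carbon, and C5-O2 joins the central ketene carbon to the aldehyde oxygen. C8-C5 drops to a single bond, and C3-O2 drops to a single bond. The one group that is changed is that halogen: fluorine in the fluoro member, chlorine in the chloro member. It sits directly on C8, an atom that gains a bond, and it stays there in the product. Each product is a beta-lactone, a saturated ring of four atoms. The ring runs through C3, C8, C5 and O2, with an exocyclic carbonyl oxygen on C5, the halogen on C8 and the carbonate side chain on C3, and the drawing fixes the configuration at C3 and at C8.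

The two barriers have one kind of zero: the separated molecules; no lower barrier is named where the two lie within 1.0 kcal/mol; every barrier below is an electronic energy at B3LYP-D3(BJ)/def2-SVP; both media are asked on one set of geometries, optimised in the gas phase.

The barriers in the gas phase are 7.6 kcal/mol for the fluoro member and 11.8 kcal/mol for the chloro member: the fluoro member has the lower one, by 4.2 kcal/mol.

In a conductor-like polarizable continuum model of acetonitrile one finds a barrier of 10.1 kcal/mol for the fluoro member and of 14.6 kcal/mol for the chloro member; between the two lies a gap of 4.5 kcal/mol, the fluoro member being the lower.

From the gas phase to the conductor-like model of acetonitrile the fluoro member's barrier moves by +2.5 kcal/mol and the chloro member's by +2.8 kcal/mol; with its sign, as the chloro member's barrier less the fluoro member's, the gap reads +4.2 kcal/mol and then +4.5 kcal/mol: a move of 0.3 kcal/mol.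

Among 455 counted pairs that 355 reactions of the class form, the sizes of the moves have these medians: 0.9 kcal/mol for a barrier, 0.7 kcal/mol for a gap; for eight of ten gaps the move is 1.5 kcal/mol or less; where the gap is called in the gas phase, in 332 pairs, the order holds in the conductor-like model of acetonitrile in 306, turns in 5 and is too close to call in 21; the count holds this pair too.

As for a further pair of this class, the estimate of the gap in the conductor-like model of acetonitrile is the gap in the gas phase, to within 1.5 kcal/mol in eight cases of ten; the barriers themselves move somewhat further: 0.9 kcal/mol in the median against 0.7 kcal/mol, less than twice as far; these numbers leave aside how near the continuum model comes to the truth.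

This pair's own move of the gap, 0.3 kcal/mol, lies within the 1.5 kcal/mol of eight in ten; the order of the two holds, with the fluoro member the lower in the gas phase as in the conductor-like model of acetonitrile.

How often such an estimate holds was counted on some computed cases of the class; for further cases it may hold less often.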